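What could the forecaster see, and what not? It had the drawn structures, the list of bonds that change, and the question. It had no number of any kind. I start from the same place.

Two molecules come in: `[CH2:5]=[N+:2]=[N-:3]` and `[CH2:6]=[CH:9]SC`. One product leaves: `CS[C@@H:9]1[CH2:6][CH2:5][N:2]=[N:3]1`. I name the players once: partner A is `[CH2:5]=[N+:2]=[N-:3]`, which bears N2, N3 and C5, and partner B is `[CH2:6]=[CH:9]SC`, which bears C6 and C9. Now the bonds. C5-C6 forms. N3-C9 forms. The reacting atoms are N2, N3, C5, C6 and C9, so a ring of five atoms closes. The methylthio group sits on C9. C6 is a plain methylene end. C5 is the methylene end of partner A, and N3 is its terminal nitrogen.

Now the forecast. The forecaster reasoned that the sulfur lone pair should push up the filled orbital of the alkene. It thought the leading interaction would run from that filled orbital into the empty orbital of the three-atom partner. It expected the weight of the filled orbital to lie on the unsubstituted carbon, so that the carbon-carbon contact should be the tighter one. The forecaster argued that sulfur could steady some positive character on its own carbon, so that the nitrogen-carbon distance should stay longer. On the height, the forecaster judged that a plain alkyl sulfide would not be a strong helper, and it guessed a barrier on that ground. On the look of the saddle point, the forecaster pictured a ring still open and an alkene only partly bent. It expected heat release from ring formation and committed to early.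

I commit to the geometry before any energy. The calculation gives C5-C6 at 2.18 Å and N3-C9 at 2.42 Å at the transition state. For scale, the closed ring has C5-C6 at 1.53 Å at the product end of the path and N3-C9 at 1.49 Å.

How far have the bonds changed? A word on terms: by bond order is meant the Wiberg bond order in the IAO basis, by charge the IAO charge, at B3LYP-D3(BJ)/def2-SVP. The calculation then finds that C5-C6 has covered 38% of the way to its product bond order at the transition state, and that N3-C9 has covered 27% of the way to its product bond order. The old bonds answer too. The calculation gives a bond order of 1.57 for C6-C9 and a bond order of 2.28 for N2-N3. As for the course, along the path the bonds change in one stage.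

Next the orbitals, the forecaster's starting point. According to the calculation, the gap from the HOMO of partner B to the LUMO of partner A at B3LYP-D3(BJ)/def2-SVP, 4.4 eV, is smaller than the gap from the HOMO of partner A to the LUMO of partner B at B3LYP-D3(BJ)/def2-SVP, 6.2 eV. And the charge? The calculation finds that partner A has given up 0.06 e of charge at the transition state.

Now I need energies. The convention: what follows is electronic energy at ωB97X-D/def2-TZVP on geometries from B3LYP-D3(BJ)/def2-SVP in the gas phase wherever nothing else is named, with each barrier counted from the separated molecules. The calculation gives a 17.2 kcal/mol barrier in electronic energy above the separated molecules at ωB97X-D/def2-TZVP//B3LYP-D3(BJ)/def2-SVP in the gas phase. On the far side it gives a reaction energy of -36.9 kcal/mol in electronic energy between the separate, relaxed molecules of the two sides at ωB97X-D/def2-TZVP//B3LYP-D3(BJ)/def2-SVP in the gas phase.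

What does each partner pay to reach the saddle shape? In the calculation, the electronic distortion energy of partner A at B3LYP-D3(BJ)/def2-SVP in the gas phase, 18.3 kcal/mol, is larger than that of partner B, 6.0 kcal/mol. Against that cost the calculation sets an electronic interaction energy of -12.8 kcal/mol between the two distorted partners at the transition state at B3LYP-D3(BJ)/def2-SVP in the gas phase.

Now the verdicts, one at a time. On the height: the blind forecast of 15.0 kcal/mol for the barrier in electronic energy above the separated molecules at ωB97X-D/def2-TZVP//B3LYP-D3(BJ)/def2-SVP in the gas phase came out 2.2 kcal/mol too low. On the carbon-carbon distance: the blind forecast of 2.22 Å for C5-C6 at the transition state came out 0.04 Å too long, which counts as a hit. On the nitrogen-carbon distance: the forecast of 2.52 Å for N3-C9 came out 0.10 Å too long, which counts as a hit. On the place of the saddle point: the blind forecast that the transition state would be early holds: the saddle point is early.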